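The azide `Clc1ccc([N:6]=[N+:4]=[N-:9])cc1` carries its chain of three nitrogen atoms on a benzene ring that bears a chlorine atom at the position opposite. N6 is the nitrogen bonded to that ring, N4 is the central atom with the formal positive charge, and N9 is the terminal atom with the formal negative charge. The alkyne `C[C:5]#[C:8]Br` has two different ends: C5 carries a methyl group and C8 carries a bromine atom. In the product `C[c:5]1[n:6](-c2ccc(Cl)cc2)[n:4][n:9][c:8]1Br` these five atoms make up a five-membered ring in which the aryl group on N6 stands next to the methyl group on C5, while N9 stands next to the brominated carbon C8.

Reading reactants against product gives the list of changes. N6-C5 forms and N9-C8 forms, one new bond at each end of the azide chain. The triple bond of the alkyne becomes a ring bond of reduced order, and the formal charges on N4 and N9 disappear as the ring closes. Three questions remain open. How many stages does the path have? Where on the path does the transition state lie, and how high is it? How far has each of the two new bonds come at that place?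

Two conventions are needed for the numbers: by bond order is meant the Wiberg bond order in the IAO basis, and energies are given in electronic energy at B3LYP-D3(BJ)/def2-SVP in the gas phase, unless something else is named, and a barrier is counted from the complex of the two partners.

The walk begins at the reactant end, where the thing to look at is the separation of the two atom pairs across the gap. In the calculation, at 2% of the stretch of the path in which the bonds change the electronic energy at B3LYP-D3(BJ)/def2-SVP in the gas phase is 16.6 kcal/mol above the complex of the two partners, with N6-C5 at 2.51 Å (bond order 0.07), N9-C8 at 2.49 Å (0.07).

The next thing to locate is the top of the profile. According to the computed path, the transition state comes at 27% of the stretch of the path in which the bonds change, and judged by how far the bond changes have come, the transition state is early. The geometry there shows both contacts: at 27% of the stretch of the path in which the bonds change the electronic energy at B3LYP-D3(BJ)/def2-SVP in the gas phase is 22.6 kcal/mol above the complex of the two partners, with N6-C5 at 2.29 Å (bond order 0.23), N9-C8 at 2.14 Å (0.30). On the question of the two new bonds, N9-C8 and N6-C5 are about equally far along at the transition state. The height of this point is a barrier of 22.6 kcal/mol in electronic energy above the complex of the two partners at B3LYP-D3(BJ)/def2-SVP in the gas phase. A single-point energy on the same geometry gives a barrier of 26.5 kcal/mol in electronic energy above the complex of the two partners at ωB97M-V/def2-TZVP//B3LYP-D3(BJ)/def2-SVP in the gas phase.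

Beyond the top, each bond can be followed to the middle of its own change. For the bond at the aryl-bearing nitrogen, N6-C5 reaches half of its change at 60% of the stretch of the path in which the bonds change. For the bond at the brominated carbon, N9-C8 reaches half of its change at 50% of that stretch. As for the shape of the whole profile, the path has a single stage.

What remains is the product end, where the lengths and orders of the two ring bonds are the quantities to read: at 98% of the stretch of the path in which the bonds change the electronic energy at B3LYP-D3(BJ)/def2-SVP in the gas phase is 43.4 kcal/mol below the complex of the two partners, with N6-C5 at 1.49 Å (bond order 1.12), N9-C8 at 1.38 Å (1.27).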